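`[H]/N=[C:2](\C)[N+:4](=[C:1](C)C)[CH-:5]C`

Two bonds have to change here: C5-C2 has to form and C2-N4 has to break. I write the reaction down. It is `[H]/N=[C:2](\C)[N+:4](=[C:1](C)C)[CH-:5]C>>[H]/N=[C:2](\C)[CH:5](C)[N:4]=[C:1](C)C`.

I read the left side atom by atom. N4 stands in the middle and has three neighbours: C1, C2 and C5. N4 carries the formal plus charge. C5 carries the formal minus charge, with one hydrogen and one methyl group on it. C1 bears two methyl groups and is drawn doubly bonded to N4. C2 bears one methyl group and is drawn doubly bonded to a nitrogen that holds a hydrogen.

Now the right side. C2 sits on C5. N4 has C5 and C1 as its neighbours, and its double bond to C1 is still drawn. C2 still has its methyl group and its nitrogen. Both formal charges are gone. So the change as drawn comes down to one thing: C2 moves from N4 to the neighbouring atom C5. N4 and C5 are joined on both sides.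

I fix my terms before I go on. The level is B3LYP-D3(BJ)/def2-SVP in the gas phase and the energies are given in electronic energy, unless something else is named; a barrier is counted from the minimum at the reactant end of the path. The bond orders are of Wiberg's kind, in the IAO basis.

I take the reactant end of the stretch and look at the pair C5-C2 and at C2-N4. At 1% of the stretch of the path in which the bonds change the electronic energy at B3LYP-D3(BJ)/def2-SVP in the gas phase is 15.7 kcal/mol above the minimum at the reactant end of the path, with C5-C2 at 2.28 Å (bond order 0.12), C2-N4 at 1.46 Å (0.92).

Where does the transition state lie? The transition state comes at 28% of the stretch of the path in which the bonds change, and judged by how far the bond changes have come, the transition state is early.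

How high is it? The calculation gives a barrier in electronic energy above the minimum at the reactant end of the path at B3LYP-D3(BJ)/def2-SVP in the gas phase that comes to 21.4 kcal/mol. Beside it stands a barrier in electronic energy above the minimum at the reactant end of the path at ωB97M-V/def2-TZVP//B3LYP-D3(BJ)/def2-SVP in the gas phase that comes to 20.5 kcal/mol.

I have one bond to make and one to break, and I want their order. Do C5-C2 and C2-N4 change together, or one after the other? Along the path C2-N4 lags behind C5-C2. I take each bond in turn. C5-C2 reaches half of its change at 30% of the stretch of the path in which the bonds change. C2-N4 reaches half of its change at 56% of that stretch.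

Now I read C5-C2 and C2-N4 once more. At 100% of the stretch of the path in which the bonds change the electronic energy at B3LYP-D3(BJ)/def2-SVP in the gas phase is 17.0 kcal/mol below the minimum at the reactant end of the path, with C5-C2 at 1.55 Å (bond order 0.93), C2-N4 at 2.13 Å (0.08). At 100% of that stretch the path is not yet at its end: the energy there lies 23.3 kcal/mol above the minimum at the product end of the path. The calculation gives a reaction energy of -40.3 kcal/mol in electronic energy between the minima at the two ends of the path at B3LYP-D3(BJ)/def2-SVP in the gas phase. With the geometries unchanged, a better level, ωB97M-V/def2-TZVP, gives this step a reaction energy of -48.1 kcal/mol.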